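What does it cost this carbamate to shed its tert-butyl group on its own?

The step as drawn is `C(c1cccc[n+]1[O-])Nc1ccc2ncc(C#N)c(c2c1)N(C(C)(C)C)[C:8]([O:3][C:6](C)(C)[CH3:7])=[O:1]>>C[C:6](=[CH2:7])C.CC(C)(N([C:8]([OH:1])=[O:3])c1c2cc(NCc3cccc[n+]3[O-])ccc2ncc1C#N)C`. As drawn, the step is a loss of isobutene from a tert-butyl carbamate.

Begin with the atoms around the carbamate carbon. C8 holds the carbonyl oxygen O1, the oxygen O3 and a nitrogen. That nitrogen carries a second tert-butyl group and a fused ring system with a cyano group on the carbon next to the attachment. O3 is bonded to C6, a carbon with two methyl groups besides C7, and C7 is a third methyl group that holds H7. Three bonds change outright: O1-H7 forms, C6-O3 breaks and C7-H7 breaks. In the same step, C8-O1 turns into a single bond, O3-C8 becomes a double bond and C6-C7 turns into a double bond.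

That leaves plain questions. How stretched is C6-O3 at the saddle? Where does H7 stand between C7 and O1? How far have the bonds around C8 changed?

The reactant has C6-O3 measuring 1.46 Å at the path's start and a C7-H7 distance of 1.09 Å at the start of the path. The saddle point has lengths of 1.38 Å for O1-H7 and 2.18 Å for C6-O3 and 1.26 Å for C7-H7. The product has O1-H7 of length 0.98 Å at the end of the path.

Now for how far each bond has changed. Here GFN2-xTB gave the bond orders, of Wiberg's kind. The three bonds that form or break come out as O1-H7 with a bond order of 0.29 at the saddle, C6-O3 with a bond order of 0.21 and C7-H7 with a bond order of 0.53. Around C8 the structure shows C8-O1 with a bond order of 1.33 and O3-C8 with a bond order of 1.41. The alkene carbons show C6-C7 with a bond order of 1.37.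

So how high is the climb? The scale is gas-phase free energy (298 K and 1 atm, Grimme's treatment of low modes), from the minimum at the start of the path. The source of the energies and geometries is the neural network potential OrbMol v2. The potential imitates ωB97M-V in def2-TZVPD. The electronic energies were corrected by a small network trained on related steps at the potential's target DFT level. The step has a 36.5 kcal/mol barrier. One starting conformer underlies the barrier.

And where does it finish? The computation gives a 9.9 kcal/mol reaction energy between the minima at either end, the products lying together as one complex. The thermal terms were taken from the potential without the correction.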